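Which bonds have to be made and which have to be broken in `O=[S:7]1(=O)[CH2:3][C:1](Br)=[C:5](C(F)(F)F)[CH2:2]1>>O=[S:7]=O.FC(F)(F)[C:5]([C:1](Br)=[CH2:3])=[CH2:2]`? C3-S7 and C2-S7 break, C3-C1 rises to a double bond, C5-C2 rises to a double bond, and C1-C5 drops to a single bond. As drawn, from left to right, this step is a cheletropic loss of sulfur dioxide from a 3-sulfolene to a diene.

Now take the reactant atom by atom. What do you see? You see a five-membered ring of one sulfur and four carbons. Walk round it: from S7 to C3, on to C1, on to C5, on to C2, and back to S7. S7 carries two oxygens, each doubly bonded, and both of them stay on it: one product is S7 with its two oxygens, which is sulfur dioxide. C3 and C2 are the two methylene carbons, one on each side of S7. C1 and C5 are the two ring carbons joined by the drawn double bond.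

What sits on the reacting atoms? C1 bears a bromine. C5 bears a trifluoromethyl group. C3 and C2 bear two hydrogens apiece. The ring is therefore different on the two sides of S7: C3 is the neighbour of the carbon with the bromine, and C2 is the neighbour of the carbon with the trifluoromethyl group. As drawn, then, C3-S7 and C2-S7 are two different bonds.

Where do the atoms end up? The other product is an open chain of four carbons, in the order C3, C1, C5, C2, with C3 and C2 as its methylene ends. C3-C1 is one double bond of the diene, C5-C2 is the other, and C1-C5 is the single bond between them. The bromine stays on C1, and the trifluoromethyl group stays on C5.

Does a bond form between atoms that start apart? No: C3 and C2 are unbonded to each other at the end of the step, as they are at its start. Every bond that changes lies in the ring, and the bonds to oxygen, bromine, fluorine and hydrogen are drawn the same on both sides of the arrow. The two bonds to watch are C3-S7 and C2-S7.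

How far a bond has come means the share that it has made of its change in Wiberg bond order between the path's two ends; energies are electronic, at B3LYP-D3(BJ)/def2-SVP, in the gas phase, counted from the minimum at the reactant end of the path. 20.9 kcal/mol up to the saddle point, +0.4 kcal/mol from end to end of the path. The saddle point in numbers: C3-S7 2.23 Å (bond order 0.39) and C2-S7 2.42 Å (bond order 0.29). The 408 steps of its class, computed alike, have a median of 54% for how far the two breaking bonds have come at the saddle point, and eight of ten lie between 50% and 58%; here it is 54% on the mean: this step lies inside that span. Of these steps the half with a reaction energy of +1.1 kcal/mol or under has its saddle points at a median of 54%, the other half at 55%: in this class the two halves do not part clearly; this step is of the half with the lower reaction energies. Beside two other classes computed alike, from the most downhill on, each with its median reaction energy and the median of how far the bonds have come at its saddle points: a 1,3-dipolar cycloaddition of a nitrile ylide to an alkyne, 46 steps: -91.5 kcal/mol, 16%; a hetero-Diels-Alder reaction of a heterodiene with an alkene, 165 steps: -29.0 kcal/mol, 35%; this step's class, 408 steps: +1.1 kcal/mol, 54%. Oxidised sulfur needs a larger basis than def2-SVP. With the geometries unchanged, a better level, ωB97M-V/def2-TZVP, gives this step a barrier of 34.8 kcal/mol and a reaction energy of +12.2 kcal/mol. At ωB97M-V/def2-TZVP the median reaction energy for this step's class would be about +14 kcal/mol in place of +1.1 kcal/mol.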